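`C[C:3](=O)[C@:1]1(C)[CH:8]=[CH:9][C:4](c2ccc(Cl)cc2)=[CH:5]1>>C[C:3](=O)[C@H:8]1[C:1](C)=[CH:5][C:4](c2ccc(Cl)cc2)=[CH:9]1`

`C[C:3](=O)[C@@:1]1(C)[CH:8]=[CH:9][C:4](C)=[CH:5]1>>C[C:3](=O)[C@@H:8]1[C:1](C)=[CH:5][C:4](C)=[CH:9]1`

Taken from left to right as drawn, the one reaction is a [1,5]-sigmatropic shift of an acyl group around a cyclopentadiene ring and so is the other.

One group separates the two drawings: the 4-chlorophenyl member has a 4-chlorophenyl ring on C4 where the methyl member has a methyl group. Each left-hand side is a five-membered carbon ring with two double bonds. On that side, C1 is the saturated ring carbon and carries a methyl group and an acetyl group, whose carbonyl carbon is C3; the ring double bonds are C8-C9 and C4-C5. On each right-hand side, the acetyl group sits on C8, which also carries a hydrogen, and C1 is a double-bond carbon with its methyl group. The right-hand side has a bond between C3 and C8 that the left-hand side lacks: C3-C8 forms. The bond between C3 and C1 is gone: C3-C1 breaks. In the ring, C1-C5 rises to a double bond, and so does C9-C4; C8-C9 drops to a single bond, and so does C4-C5. The changed group stands on C4 on both sides. That carbon is double-bonded to C5 on the left and to C9 on the right. Relative to the bonds of C3, C4 is one ring atom away from each end: C5 lies between it and C1, and C9 lies between it and C8.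

What is compared throughout is the reaction energy at B3LYP-D3(BJ)/def2-SVP in the gas phase; both reaction energies are defined alike: the difference between the reactant and the product, each at its lowest located minimum, with the left-hand side subtracted; neither kind of energy has structures of its own: structures and harmonic frequencies are those of B3LYP-D3(BJ)/def2-SVP; lower means more negative or less positive, and a lower member is named only where the two differ by more than 1.0 kcal/mol; the conditions behind a free energy are an ideal gas at 1 atm for each molecule, and 298.15 K.

The 4-chlorophenyl member has a reaction energy of -2.9 kcal/mol in electronic energy, the methyl member one of -1.3 kcal/mol; the two differ by 1.6 kcal/mol, with the 4-chlorophenyl member the lower.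

The reaction energies in free energy are -3.7 kcal/mol (the 4-chlorophenyl member) and -2.0 kcal/mol (the methyl member): a difference of 1.7 kcal/mol, and the 4-chlorophenyl member lies lower.

On paper, the methyl member's reaction forwards and the 4-chlorophenyl member's backwards add up to an exchange, whose energy is the methyl member's reaction energy less the 4-chlorophenyl member's.

The shifts from electronic energy to free energy are -0.8 kcal/mol (the 4-chlorophenyl member) and -0.7 kcal/mol (the methyl member); the difference reads +1.6 kcal/mol in electronic energy and +1.7 kcal/mol in free energy and so changes by 0.1 kcal/mol.

For 126 pairs from 121 reactions of the class, a pair's difference changes by a median of 0.4 kcal/mol, against 0.8 kcal/mol for a reaction energy alone, both as sizes; in eight pairs out of ten the change is 1.1 kcal/mol or less; a lower member can be named in electronic energy in 60 pairs: in free energy the same member is lower in 49, the other in none, and the call is too close in 11; this pair is part of that count.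

On a further pair from this class, no correction is applied: the difference in electronic energy is taken over in free energy, and eight times out of ten that misses by 1.1 kcal/mol or less; the ranking is kept in 49 of 60 ranked pairs; for a single reaction energy the median shift is 0.8 kcal/mol, two times the difference's 0.4 kcal/mol or more; the counts compare one setting with the other and give no verdict on the harmonic treatment.

This pair's own difference changes by 0.1 kcal/mol between the two settings, within the rule's 1.1 kcal/mol; the 4-chlorophenyl member stays the lower member, in electronic energy and in free energy.

How often such an estimate holds was counted on some computed cases of the class; for further cases it may hold less often.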